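Which bonds have to change in `N#Cc1ccc([C@@:9]23[CH:6]=[CH:5][C@@H:11]([CH:8]=[CH:1]2)[CH2:4][CH2:3]3)cc1>>N#Cc1ccc(-[c:9]2[cH:6][cH:5][cH:11][cH:8][cH:1]2)cc1.[CH2:4]=[CH2:3]`?

Two bonds break, C9-C3 and C11-C4. As drawn, from left to right, this step is a retro-Diels-Alder loss of an alkene from a bicyclooctadiene to an arene.

On the left stands `N#Cc1ccc([C@:9]23[CH:1]=[CH:8][C@H:11]([CH:5]=[CH:6]2)[CH2:4][CH2:3]3)cc1`, a bicyclic frame of eight carbons in which three bridges of two carbons each join the two bridgeheads. The bridgeheads are C9 and C11. One bridge is the double bond C6-C5, with C6 on C9 and C5 on C11. A second is the double bond C8-C1, with C1 on C9 and C8 on C11. The third is the saturated pair C3 and C4, with C3 on C9 and C4 on C11. C9 carries a cyanophenyl group, its cyano group para to the link, and bears no hydrogen. C11 bears one hydrogen. C3 and C4 are methylene carbons with two hydrogens each, and each bond that breaks joins one of them to a bridgehead.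

On the right stand `N#Cc1ccc(-[c:9]2[cH:6][cH:5][cH:11][cH:8][cH:1]2)cc1` and `[CH2:4]=[CH2:3]`. The first is two benzene rings joined by a single bond, one of them carrying the cyano group. The second is ethene, made of C3 and C4. No pair of atoms that stands apart on the left is joined on the right. C4-C3 rises to a double bond. C9, C6, C5, C11, C8 and C1 make up the new benzene ring, with the cyanophenyl group on C9. C9-C6, C9-C1, C5-C11 and C11-C8 gain double-bond character, and C6-C5 and C8-C1, drawn double on the left, are ring bonds of that benzene on the right.

Both levels are run on one set of geometries, from B3LYP-D3(BJ)/def2-SVP; the comparison is of electronic energies in the gas phase; by reaction energy is meant the difference between the separate, relaxed molecules of the two sides. At M06-2X/def2-TZVP this step's reaction energy is -5.1 kcal/mol; at ωB97M-V/def2-TZVP it is -1.7 kcal/mol: a shift of +3.4 kcal/mol. Among the 149 steps counted for this class, shifts run from +2.9 kcal/mol to +3.8 kcal/mol in eight cases of ten, with a median of +3.3 kcal/mol; among those counted, this step lies inside that span. Given a further step of the class, the estimate of the reaction energy at ωB97M-V/def2-TZVP is the value at M06-2X/def2-TZVP plus 3.3 kcal/mol, usually to within 0.5 kcal/mol, as far as that span reaches from the median; it is the shift's spread that the margin measures: how near either level comes to the true value is another matter. Applied to this step, the rule turns -5.1 kcal/mol into -1.8 kcal/mol (plus 3.3 kcal/mol), against -1.7 kcal/mol at ωB97M-V/def2-TZVP, a gap of 0.1 kcal/mol, inside the margin.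

How often such an estimate holds was counted on some computed cases of the class; for further cases it may hold less often.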